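When one group on the carbon of a thioaldehyde is exchanged, what changes at the transition state of its cycloaddition? The case discussed here is narrow: one pair of reactions, each a single step. The oxazol-2-yl member is drawn as `C1C[C:7]([CH:1]=[CH2:6])=[CH:2]C1.c1coc([CH:8]=[S:3])n1>>c1coc([C@@H:8]2[C@H:2]3CCC[C:7]3=[CH:1][CH2:6][S:3]2)n1`. The diene `C1C[C:7]([CH:1]=[CH2:6])=[CH:2]C1` meets the thioaldehyde `c1coc([CH:8]=[S:3])n1`, and C2-C8 and C6-S3 form in the same step. In the methoxymethyl member, the same diene meets `COC[CH:8]=[S:3]`. In both members, the reacting atoms form a ring of six atoms and the transition state is exo.

The exchanged group stands directly on C8, an atom that gains a bond to C2. Three questions are open. How does the barrier respond to the exchange? Do the two new bonds respond in the same way? Does the charge on the reacting atoms differ between the members?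

Here the level is ωB97M-V/def2-TZVP//B3LYP-D3(BJ)/def2-SVP in the gas phase, energies are told in electronic energy and a barrier is measured from the separated molecules, save where something else is named. For the barrier, going from the oxazol-2-yl member to the methoxymethyl member raises the barrier in electronic energy above the separated molecules at ωB97M-V/def2-TZVP//B3LYP-D3(BJ)/def2-SVP in the gas phase by 3.6 kcal/mol, from 4.5 kcal/mol to 8.1 kcal/mol.

The two transition states come next, and the charges are IAO charges and the bond orders are of Wiberg's kind, in the IAO basis, at B3LYP-D3(BJ)/def2-SVP. As to their position on the path, the transition state is early in both members. C2-C8 is the new bond at the carbon that carries the group, and the inquiry opens there: C2-C8 at the transition state of the methoxymethyl member, 2.33 Å, is shorter than that bond at the transition state of the oxazol-2-yl member, 2.41 Å. The new bond at sulfur gives the second comparison, where C6-S3 at the transition state of the methoxymethyl member, 2.53 Å, is longer than that bond at the transition state of the oxazol-2-yl member, 2.35 Å. Within one member, at the transition state of the methoxymethyl member, C6-S3 and C2-C8 are about equally far along.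

The charges can be taken atom by atom. On the sulfur atom, the charge on S3 at the transition state of the methoxymethyl member, -0.07 e, is more negative than that at the transition state of the oxazol-2-yl member, 0.01 e. On the carbon bearing the group, the charge on C8 at the transition state of the oxazol-2-yl member, -0.29 e, is more negative than that at the transition state of the methoxymethyl member, -0.25 e. At the methylene end of the diene, the charge on C6 at the transition state of the oxazol-2-yl member, -0.25 e, and that at the transition state of the methoxymethyl member, -0.24 e, are about the same.

In the product `c1coc([C@@H:8]2[C@H:2]3CCC[C:7]3=[CH:1][CH2:6][S:3]2)n1`, C7-C1 rises to a double bond, and C2-C7, C1-C6 and C8-S3 each drops to a single bond. As to where the step ends, the reaction energy in electronic energy between the separate, relaxed molecules of the two sides at ωB97M-V/def2-TZVP//B3LYP-D3(BJ)/def2-SVP in the gas phase for the oxazol-2-yl member, -42.7 kcal/mol, is higher than that for the methoxymethyl member, -44.1 kcal/mol. The energies of the geometry optimisation offer a second view of the pair: the barrier in electronic energy above the separated molecules at B3LYP-D3(BJ)/def2-SVP in the gas phase for the oxazol-2-yl member, -1.0 kcal/mol, is lower than that for the methoxymethyl member, 1.3 kcal/mol.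

And does the C2-C8 distance at the transition state go along with the barrier?

In this pair the lower barrier in electronic energy above the separated molecules at ωB97M-V/def2-TZVP//B3LYP-D3(BJ)/def2-SVP in the gas phase goes with the longer C2-C8 distance at the transition state.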